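Notes to self, ring contraction of `O=C1CC(O)=CO1`. Start at the reactant end, all bonds as drawn. With labels the reactant is `O=[C:2]1C[C:4](O)=[CH:6][O:1]1`. It is a ring of five atoms: the ring oxygen O1, the carbonyl carbon C2, an unlabelled methylene, C4 carrying the hydroxyl group, and C6. O1 is bonded to both C2 and C6. C4 and C6 share a double bond. C2 and C4 are joined only through the methylene between them.

The product is `O=[C:2]1C[C@:4]1(O)[CH:6]=[O:1]`. Here C2, the methylene and C4 make a ring of three atoms, C2 keeps its own carbonyl oxygen, and C4 carries the hydroxyl group plus an aldehyde group built from C6 and O1.

Bookkeeping of the drawn change. C2-C4 forms. C2-O1 breaks. C6-O1 rises to a double bond. C4-C6 drops to a single bond. At the transition state the reacting atoms O1, C2, C4 and C6 form a ring of four atoms, and C2 moves from one end of the chain of O1, C6 and C4 to the other.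

Questions to carry along the path. Does C2 let go of O1 and take hold of C4 in one go, or one after the other? Where does the transition state lie? How high is the climb?

Conventions, once and then done: by bond order is meant the Wiberg bond order in the IAO basis, by charge the IAO charge. And for the energies: barriers are counted from the minimum at the reactant end of the path; unless something else is named they are given in electronic energy, in the gas phase, at B3LYP-D3(BJ)/def2-SVP.

Now walk. The thing to look at in the middle of the stretch is C2, with its old partner O1 on one side and its new partner C4 on the other. The calculation finds that at 51% of the stretch of the path in which the bonds change the electronic energy at B3LYP-D3(BJ)/def2-SVP in the gas phase is 51.3 kcal/mol above the minimum at the reactant end of the path, with C2-C4 at 2.18 Å (bond order 0.15), C2-O1 at 2.11 Å (0.37).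

Next, the position of the top. According to the computed path, the transition state lies at 69% of the stretch of the path in which the bonds change. The height there comes out as a 56.5 kcal/mol barrier in electronic energy above the minimum at the reactant end of the path at B3LYP-D3(BJ)/def2-SVP in the gas phase. A single point on the same geometry has a 58.7 kcal/mol barrier in electronic energy above the minimum at the reactant end of the path at ωB97M-V/def2-TZVP//B3LYP-D3(BJ)/def2-SVP in the gas phase.

Beyond the top, look at the three-membered ring of the product and at where O1 stands relative to C2. Near the product end, at 98% of the stretch of the path in which the bonds change the electronic energy at B3LYP-D3(BJ)/def2-SVP in the gas phase is 47.4 kcal/mol above the minimum at the reactant end of the path, with C2-C4 at 1.60 Å (bond order 0.77), C2-O1 at 2.63 Å (0.04).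

That leaves the question of sequence for the two bonds at C2. On that, along the path C2-O1 changes before C2-C4.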